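`Cl[C:3]([CH:1]=[CH2:5])=[CH2:8].CC(=O)/[CH:9]=[CH:7]/Cl`

Swap one group and leave the rest alone: the diene carries chlorine on C3 in the chloro member, `[CH2:5]=[CH:1][C:3](=[CH2:8])Cl`, and a methyl group on C3 in the methyl member, `C=CC(=C)C`. Both dienes meet the same partner, `CC(=O)/[CH:9]=[CH:7]/Cl`, with an acetyl group on C9 and a chlorine on C7.

Draw the product and the bond changes can be read straight off. C5-C9 forms at one end of the diene and C8-C7 forms at the other, and these two new bonds close a ring of six carbons. C1-C3 rises to a double bond. C3-C8 drops to a single bond, C5-C1 drops to a single bond, and C9-C7 drops to a single bond. The carbon bearing the acetyl group therefore bonds to C5, and the carbon bearing the chlorine bonds to C8.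

Now place the group that was changed. C3 forms no new bond of its own. It stands directly beside C8, an atom that gains one, and C1 lies between C3 and C5. Two of the bonds that change order also meet at C3, so the swap sits right in the reacting part of the diene.

What does the swap do to the height of the barrier? And what happens at the two new bonds, at C8 beside the group and at C5 beyond C1?

For the energies, the level is ωB97M-V/def2-TZVP//B3LYP-D3(BJ)/def2-SVP in the gas phase and the energies are given in electronic energy, unless something else is named; a barrier is counted from the separated molecules. From the methyl member to the chloro member the barrier in electronic energy above the separated molecules at ωB97M-V/def2-TZVP//B3LYP-D3(BJ)/def2-SVP in the gas phase goes up by 1.2 kcal/mol, from 16.8 kcal/mol to 18.0 kcal/mol.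

Now the two transition states, one at a time. In the chloro member the reacting atoms form a ring of six atoms, endo, with the acetyl carbonyl group s-cis to the C9-C7 double bond. In the methyl member they form a ring of six atoms, endo, with the acetyl carbonyl group s-cis to the C9-C7 double bond. The bond orders are of Wiberg's kind, in the IAO basis, at B3LYP-D3(BJ)/def2-SVP.

The group stands beside C8, and the bond to look at is C8-C7, with C5-C9 read against it. At the transition state of the chloro member, C5-C9 is less advanced than C8-C7. Turning to the other group on C3, at the transition state of the methyl member, C8-C7 is further along than C5-C9.

Where on the path does this point lie? The transition state is early in both members. Set side by side, the two members are about the same in the mean share of their change in bond order that the two forming bonds have made, the share of its change in bond order that C5-C9 has made, the share of its change in bond order that C8-C7 has made and the synchronicity, all at the transition state.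

Where does each reaction end? The chloro diene gives `CC(=O)[C@H]1CC=C(Cl)C[C@@H]1Cl` and the methyl diene gives `CC(=O)[C@H]1CC=C(C)C[C@@H]1Cl`, and the reaction energy in electronic energy between the separate, relaxed molecules of the two sides at ωB97M-V/def2-TZVP//B3LYP-D3(BJ)/def2-SVP in the gas phase for the methyl member, -48.9 kcal/mol, and that for the chloro member, -49.0 kcal/mol, are about the same.

Last comes the barrier once again, read at the level of the optimised geometries alone: the barrier in electronic energy above the separated molecules at B3LYP-D3(BJ)/def2-SVP in the gas phase for the chloro member, 11.4 kcal/mol, is higher than that for the methyl member, 9.8 kcal/mol.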